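`CC[N+:7](=[CH2:5])[O-:4].CO[C:8]#[CH:9]>>CC[N:7]1[CH2:5][C:8](OC)=[CH:9][O:4]1`

`COC(=O)C[N+:7](=[CH2:5])[O-:4].CO[C:8]#[CH:9]>>COC(=O)C[N:7]1[CH2:5][C:8](OC)=[CH:9][O:4]1`

As drawn, from left to right, either reaction is a 1,3-dipolar cycloaddition of a nitrone to an alkyne.

Same in both reactions: the alkyne partner, a terminal alkyne with a methoxy group on C8 and a hydrogen on C9, and the nitrone core, with a methylene end C5 double-bonded to N7, a formal plus charge on N7 and a formal minus charge on O4. Two bonds form in each, C5-C8 and O4-C9, so the methylene carbon joins the methoxy-bearing alkyne carbon and the nitrone oxygen joins the terminal alkyne carbon. No bond breaks outright. C5-N7 drops to a single bond, and the triple bond C8-C9 becomes a double bond. The one change is the group on N7: the ethyl member has an ethyl group there, and the (methoxycarbonyl)methyl member has a methylene carrying a methyl ester. Either group sits directly on N7, which takes on no new bond itself but stands next to C5 and O4, the two nitrone atoms that do. Each product is a neutral five-membered ring of O4, N7, C5, C8 and C9, with the double bond C8-C9, the methoxy group on C8, and the group from the nitrone still on N7.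

A barrier means, for both members, the height above the separated molecules; the geometries come from B3LYP-D3(BJ)/def2-SVP for both kinds of energy, the harmonic frequencies from the same level; the barriers are given at B3LYP-D3(BJ)/def2-SVP, in the gas phase, all of them; which barrier is the lower is said only for gaps over 1.0 kcal/mol; a zero-point-corrected energy holds the electronic energy and the zero-point energy of the harmonic vibrations.

The barriers in electronic energy are 8.9 kcal/mol for the ethyl member and 6.9 kcal/mol for the (methoxycarbonyl)methyl member, a gap of 2.0 kcal/mol with the (methoxycarbonyl)methyl member as the lower.

In the zero-point-corrected energy the calculation gives 10.0 kcal/mol for the ethyl member and 8.0 kcal/mol for the (methoxycarbonyl)methyl member: the two lie 2.0 kcal/mol apart, and the (methoxycarbonyl)methyl member has the lower barrier.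

Going from electronic energy to the zero-point-corrected energy, the barrier of the ethyl member moves by +1.1 kcal/mol, that of the (methoxycarbonyl)methyl member by +1.1 kcal/mol; the gap, the (methoxycarbonyl)methyl member's barrier less the ethyl member's, stays at -2.0 kcal/mol: unchanged to the tenth.

Across 266 counted pairs of 274 reactions in this class, a gap moves by 0.1 kcal/mol in the median where a barrier moves by 1.2 kcal/mol (sizes alone), and by 0.3 kcal/mol or less in eight pairs of ten; the order that is called in electronic energy, in 183 pairs, stands in the zero-point-corrected energy in 178, is turned round in none and is too close to call in 5; this pair is among those counted.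

Should a further pair of this class come up, take the gap in electronic energy as the estimate of the gap in the zero-point-corrected energy, usually to within 0.3 kcal/mol; a barrier by itself moves by 1.2 kcal/mol in the median, at least twice as far as a gap (0.1 kcal/mol); these numbers leave aside how near the harmonic treatment comes to the truth.

With 0.0 kcal/mol, the move of this pair's gap lies within the allowance of 0.3 kcal/mol; the (methoxycarbonyl)methyl member has the lower barrier in electronic energy and in the zero-point-corrected energy alike: the order holds.

How often such an estimate holds was counted on some computed cases of the class; for further cases it may hold less often.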